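`C[C:7](C#N)=[N+:1]=[N-:8].CC[C:5](C)=[S:3]`

Five atoms make up the ring in which the bonds change: C7, N1 and N8 from one molecule, C5 and S3 from the other. The reaction as drawn is `C[C:7](C#N)=[N+:1]=[N-:8].CC[C:5](C)=[S:3]>>CC[C@:5]1(C)[N:8]=[N:1][C@:7](C)(C#N)[S:3]1`.

As drawn, from left to right, this step is a 1,3-dipolar cycloaddition of a diazo compound to a thiocarbonyl group.

Partner A is `C[C:7](C#N)=[N+:1]=[N-:8]`, which bears N1, C7 and N8, and partner B is `CC[C:5](C)=[S:3]`, which bears S3 and C5.

Which bonds have to change? C7 is joined to S3 and N8 to C5, so a five-membered ring closes, and C7-S3 and N8-C5 are the new bonds. C7-N1 drops to a single bond, and so does S3-C5. N1-N8 is drawn double on both sides of the arrow.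

Which groups sit on the reacting atoms? C7 carries a methyl group and a cyano group, while C5 carries a methyl group and an ethyl group. N1 and N8 bear no substituent, and S3 is the terminal atom of partner B.

How long are the new bonds at the saddle point? The optimised structure has lengths of 2.50 Å for C7-S3 and 2.17 Å for N8-C5 at the transition state. The closed ring shows C7-S3 measuring 1.85 Å at the product end of the path and N8-C5 measuring 1.47 Å.

How far has each new bond come? By bond order is meant the Wiberg bond order in the IAO basis, by charge the IAO charge, at B3LYP-D3(BJ)/def2-SVP. In the calculation, C7-S3 stands at 32% of its change in bond order at the transition state, and N8-C5 stands at 33% of its change in bond order. At the transition state, N8-C5 and C7-S3 are about equally far along.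

What has happened meanwhile to the bonds of the two starting molecules? The saddle point has C7-N1 with a bond order of 1.24 at the transition state, S3-C5 with a bond order of 1.50 and N1-N8 with a bond order of 2.27.

Where between reactants and product does this point lie, and how many stages does the path have? This is an early transition state, and along the path the bonds change in one stage.

Which partner gives electrons? Here partner A has given up 0.10 e of charge at the transition state, and partner B has taken up 0.10 e of charge at the transition state.

Which pair of frontier orbitals lies closer? For the two possible pairings, the gap from the HOMO of partner A to the LUMO of partner B at B3LYP-D3(BJ)/def2-SVP, 4.8 eV, is larger than the gap from the HOMO of partner B to the LUMO of partner A at B3LYP-D3(BJ)/def2-SVP, 3.5 eV.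

How high is the barrier? Unless something else is named, barriers are counted from the separated molecules and given in electronic energy, in the gas phase, at ωB97M-V/def2-TZVP//B3LYP-D3(BJ)/def2-SVP. The calculation gives a barrier that comes to 7.6 kcal/mol above the separated molecules, in electronic energy at ωB97M-V/def2-TZVP//B3LYP-D3(BJ)/def2-SVP in the gas phase.

What does it cost to bend each partner into its shape at the saddle point? The computed answer is that the electronic distortion energy of partner A at B3LYP-D3(BJ)/def2-SVP in the gas phase, 16.5 kcal/mol, is larger than that of partner B, 5.8 kcal/mol. Against that cost stands the attraction between the bent partners: the 16.5 kcal/mol of electronic energy to distort partner A, the 5.8 kcal/mol of electronic energy to distort partner B and the electronic interaction energy of -18.6 kcal/mol between them add up to the barrier of 3.7 kcal/mol in electronic energy above the separated molecules at B3LYP-D3(BJ)/def2-SVP in the gas phase.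

Where does the step end? With the ring closed, the path arrives at a -33.4 kcal/mol reaction energy between the separate, relaxed molecules of the two sides, in electronic energy at ωB97M-V/def2-TZVP//B3LYP-D3(BJ)/def2-SVP in the gas phase.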